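Two bonds have to be made in `CCc1cccc([C:9]#[N+:5][S-:3])c1.C[CH:4]=[CH2:1]>>CCc1cccc([C:9]2=[N:5][S:3][C@H:4](C)[CH2:1]2)c1`: C9-C1 and S3-C4. Nothing has to break outright. C1-C4 drops to a single bond, and C9-N5, drawn as a triple bond on the left, is drawn as a double bond on the right.

Reading the drawing as somebody who makes molecules, I see a benzene ring with an ethyl group and, meta to it, a chain of carbon, nitrogen and sulfur. The nitrogen carries a formal plus charge and the sulfur a formal minus charge. The other partner is propene, with its methyl group on C4 and with C1 as the terminal carbon. So S3 ends up bonded to the carbon that bears the methyl group, and C9, which holds the benzene ring, ends up bonded to C1. The product has a five-membered ring of one sulfur, one nitrogen and three carbons.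

As drawn, from left to right, this step is a 1,3-dipolar cycloaddition of a nitrile sulfide to an alkene.

What I want to know is plain. How high is the barrier for these two partners to reach the saddle point? How much energy comes out once the ring is closed? And how far does each number differ when the level of theory is changed?

The saddle point and the minima on both sides were optimised at B3LYP-D3(BJ)/def2-SVP, and each other level below is a single point on those structures. Barriers are counted from the separated molecules; unless something else is named they are given in electronic energy, in the gas phase, at B3LYP-D3(BJ)/def2-SVP. For the climb to the saddle point, the calculation has a 5.1 kcal/mol barrier in electronic energy above the separated molecules at B3LYP-D3(BJ)/def2-SVP in the gas phase. The step from the two partners to the ring carries a reaction energy in electronic energy between the separate, relaxed molecules of the two sides at B3LYP-D3(BJ)/def2-SVP in the gas phase that comes to -44.7 kcal/mol.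

Now the other levels, one functional after another. The next level brings a 9.9 kcal/mol barrier in electronic energy above the separated molecules at M06-2X/6-311+G(d,p)//B3LYP-D3(BJ)/def2-SVP in the gas phase. For the ring product, the same single point has a reaction energy in electronic energy between the separate, relaxed molecules of the two sides at M06-2X/6-311+G(d,p)//B3LYP-D3(BJ)/def2-SVP in the gas phase that comes to -47.8 kcal/mol. Set against B3LYP-D3(BJ)/def2-SVP, M06-2X/6-311+G(d,p)//B3LYP-D3(BJ)/def2-SVP raises the barrier, counted from the separated molecules, by 4.8 kcal/mol, both in electronic energy in the gas phase.

Next comes a third functional, on the basis set of the geometry. Here the saddle point carries a 4.5 kcal/mol barrier in electronic energy above the separated molecules at PBE0-D3(BJ)/def2-SVP//B3LYP-D3(BJ)/def2-SVP in the gas phase. The ring product comes with a reaction energy in electronic energy between the separate, relaxed molecules of the two sides at PBE0-D3(BJ)/def2-SVP//B3LYP-D3(BJ)/def2-SVP in the gas phase that comes to -54.1 kcal/mol. Set against B3LYP-D3(BJ)/def2-SVP, PBE0-D3(BJ)/def2-SVP//B3LYP-D3(BJ)/def2-SVP moves the barrier, counted from the separated molecules, by 0.6 kcal/mol, which counts as about the same, both in electronic energy in the gas phase.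

The last single point keeps that functional and changes the basis set. The saddle point now carries a 6.4 kcal/mol barrier in electronic energy above the separated molecules at PBE0-D3(BJ)/def2-TZVP//B3LYP-D3(BJ)/def2-SVP in the gas phase. The ring product comes with a reaction energy in electronic energy between the separate, relaxed molecules of the two sides at PBE0-D3(BJ)/def2-TZVP//B3LYP-D3(BJ)/def2-SVP in the gas phase that comes to -52.2 kcal/mol. Set against B3LYP-D3(BJ)/def2-SVP, PBE0-D3(BJ)/def2-TZVP//B3LYP-D3(BJ)/def2-SVP raises the barrier, counted from the separated molecules, by 1.3 kcal/mol, both in electronic energy in the gas phase.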